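Read as drawn, `O=[C:4]1[CH2:6][CH:8]=[C:7](C2CC2)[CH2:1][O:3]1` is a six-membered cyclic ester. The carbonyl carbon C4 carries the exocyclic oxygen and is bonded to the ring oxygen O3 and to the methylene carbon C6. O3 is also bonded to a second methylene carbon, C1, which is attached to C7. C7 carries a cyclopropyl group and shares the ring's double bond with C8, the neighbour of C6. The cyclopropyl group thus stands on one atom of that double bond and next to C1.

In this step C6-C4 breaks and C1-O3 breaks, and C4 leaves with O3 and the carbonyl oxygen as `O=[C:4]=[O:3]`. O3-C4 rises to a double bond, C6-C8 rises to a double bond, C7-C1 rises to a double bond, and C8-C7 drops to a single bond. What remains is the diene `[CH2:6]=[CH:8][C:7](=[CH2:1])C1CC1`, with the cyclopropyl group still on C7.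

How high is the saddle point of this step, and how far does that number differ among levels of theory? What energy separates the two sides once the molecules stand apart?

The saddle point and the minima on both sides were optimised at B3LYP-D3(BJ)/def2-SVP; each other level is a single point on those geometries. Barriers are counted from the reactant at its lowest located minimum; unless something else is named they are given in electronic energy, in the gas phase, at B3LYP-D3(BJ)/def2-SVP. The calculation finds a barrier of 41.6 kcal/mol in electronic energy above the reactant at its lowest located minimum at B3LYP-D3(BJ)/def2-SVP in the gas phase. The first single point comes to a barrier of 47.4 kcal/mol in electronic energy above the reactant at its lowest located minimum at M06-2X/6-311+G(d,p)//B3LYP-D3(BJ)/def2-SVP in the gas phase. The second, which changes the basis set alone, comes to a barrier of 48.3 kcal/mol in electronic energy above the reactant at its lowest located minimum at M06-2X/def2-TZVP//B3LYP-D3(BJ)/def2-SVP in the gas phase. The third, with another functional on the basis set of the first, comes to a barrier of 45.1 kcal/mol in electronic energy above the reactant at its lowest located minimum at ωB97X-D/6-311+G(d,p)//B3LYP-D3(BJ)/def2-SVP in the gas phase.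

Now the reaction energies, taken in the same order. For the ring going to its two separate products, the calculation yields a 2.8 kcal/mol reaction energy in electronic energy between the separate, relaxed molecules of the two sides at B3LYP-D3(BJ)/def2-SVP in the gas phase. The first single point yields a 2.2 kcal/mol reaction energy in electronic energy between the separate, relaxed molecules of the two sides at M06-2X/6-311+G(d,p)//B3LYP-D3(BJ)/def2-SVP in the gas phase. The second yields a 2.1 kcal/mol reaction energy in electronic energy between the separate, relaxed molecules of the two sides at M06-2X/def2-TZVP//B3LYP-D3(BJ)/def2-SVP in the gas phase. The third yields a 1.0 kcal/mol reaction energy in electronic energy between the separate, relaxed molecules of the two sides at ωB97X-D/6-311+G(d,p)//B3LYP-D3(BJ)/def2-SVP in the gas phase.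

That leaves the barrier at each single point, measured against the geometry's own level. Starting with the first single point, set against B3LYP-D3(BJ)/def2-SVP, M06-2X/6-311+G(d,p)//B3LYP-D3(BJ)/def2-SVP raises the barrier, counted from the reactant at its lowest located minimum, by 5.8 kcal/mol, both in electronic energy in the gas phase. For the second, set against B3LYP-D3(BJ)/def2-SVP, M06-2X/def2-TZVP//B3LYP-D3(BJ)/def2-SVP raises the barrier, counted from the reactant at its lowest located minimum, by 6.7 kcal/mol, both in electronic energy in the gas phase. For the third, set against B3LYP-D3(BJ)/def2-SVP, ωB97X-D/6-311+G(d,p)//B3LYP-D3(BJ)/def2-SVP raises the barrier, counted from the reactant at its lowest located minimum, by 3.5 kcal/mol, both in electronic energy in the gas phase.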